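`C[c:11]1[n:7][n:2][cH:9][n:4][n:5]1.C[Si](C)(C)[C:1]#[CH:8]>>C[Si](C)(C)[C:1]1=[CH:8][C@@H:9]2[N:2]=[N:7][C@@:11]1(C)[N:5]=[N:4]2`

`C[c:11]1[n:7][n:2][cH:9][n:4][n:5]1.CC(C)(C)[C:1]#[CH:8]>>CC(C)(C)[C:1]1=[CH:8][C@@H:9]2[N:2]=[N:7][C@@:11]1(C)[N:5]=[N:4]2`

Taken from left to right as drawn, each of the two reactions is a Diels-Alder reaction of an azine with an alkyne.

One atom separates the two reactions: the centre of the group on C1 is silicon in the trimethylsilyl member and carbon in the tert-butyl member. On the left-hand side of each stand two molecules. One is the azine, a six-membered ring of C11, N7, N2, C9, N4 and N5 with a methyl group on C11 and a hydrogen on C9. The other is a terminal alkyne, C1 triply bonded to C8, with the trimethylsilyl or the tert-butyl group on C1 and a hydrogen on C8. On the right-hand side stands one molecule, a bicyclic cage with C9 and C11 as bridgeheads, linked by three two-atom bridges: C8 and C1, N2 and N7, N4 and N5. Two bonds are new there: C11-C1 and C9-C8. No link between two atoms is gone, but the drawn order of others changes: C11-N5, N4-C9, C11-N7 and N2-C9 are single on the right-hand side, N5-N4 and N7-N2 are double, and C1-C8 is double where it was triple. The changed group sits directly on C1 on both sides: an atom whose bonds change, on the left an alkyne carbon, on the right a ring carbon bonded to C11.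

One definition serves both members: right-hand side less left-hand side, taken between the separate, relaxed molecules of the two sides; lower means further towards the negative; at 1.0 kcal/mol or less apart, two reaction energies are too close to call; neither the kind of energy nor the medium changes: each number is an electronic reaction energy in the gas phase; at neither level is a structure relaxed again: reactants and products stand as optimised at B3LYP-D3(BJ)/def2-SVP.

The trimethylsilyl member has a reaction energy of -35.8 kcal/mol at B3LYP-D3(BJ)/def2-SVP, the tert-butyl member one of -36.0 kcal/mol; the two differ by 0.2 kcal/mol: too close to call.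

At ωB97M-V/def2-TZVP the trimethylsilyl member shows a reaction energy of -33.6 kcal/mol, the tert-butyl member one of -35.4 kcal/mol: the tert-butyl member is lower in reaction energy by 1.8 kcal/mol.

The difference, the tert-butyl member's reaction energy less the trimethylsilyl member's, is what a formal exchange would cost or give: the tert-butyl member's reaction forwards together with the trimethylsilyl member's backwards.

The shifts from B3LYP-D3(BJ)/def2-SVP to ωB97M-V/def2-TZVP are +2.2 kcal/mol (the trimethylsilyl member) and +0.6 kcal/mol (the tert-butyl member); with its sign, the difference is -0.2 kcal/mol before and -1.8 kcal/mol after the change, 1.6 kcal/mol apart.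

In this class, where 100 pairs of 84 reactions are counted, signs aside, the median is 1.0 kcal/mol for a reaction energy's shift and 0.9 kcal/mol for a difference's change, and 1.2 kcal/mol bounds the change in eight pairs out of ten; for the 82 pairs that can be ranked at B3LYP-D3(BJ)/def2-SVP, the ranking at ωB97M-V/def2-TZVP is the same in 71, reversed in none and too close to call in 11; the pairs counted for the class include this pair.

For a pair of the class that was not counted, take the difference as it stands at B3LYP-D3(BJ)/def2-SVP and use that value at ωB97M-V/def2-TZVP: eight pairs out of ten stay within 1.2 kcal/mol; in 71 of the 82 ranked pairs the lower member stays the same; a difference changes by 0.9 kcal/mol in the median, a reaction energy on its own shifts by 1.0 kcal/mol: more, though not twice as much; the 1.2 kcal/mol reflects how the differences scatter, not how accurate either level is.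

Carried over unchanged, this pair's difference would be off by 1.6 kcal/mol, outside the 1.2 kcal/mol allowed; and a ranking is possible at ωB97M-V/def2-TZVP (the tert-butyl member lower) but not at B3LYP-D3(BJ)/def2-SVP.

How often such an estimate holds was counted on some computed cases of the class; for further cases it may hold less often.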